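`C1CC1[C:2]#[N+:5][O-:1].COC[C:9]#[CH:7]>>COC[c:9]1[c:2](C2CC2)[n:5][o:1][cH:7]1`

`C1CC1[C:2]#[N+:5][O-:1].C[C:9]#[CH:7]>>C[c:9]1[c:2](C2CC2)[n:5][o:1][cH:7]1`

The two reactions drawn here belong to one class: read from left to right, each is a 1,3-dipolar cycloaddition of a nitrile oxide to an alkyne.

One change between the two drawings: the group on C9 of the alkyne, methoxymethyl in the methoxymethyl member and methyl in the methyl member. Everything else is shared. The nitrile oxide carries a cyclopropyl ring on C2; C2 is triple-bonded to N5, and N5, formally positive, bears O1, formally negative. The alkyne is a terminal one: C7 holds the hydrogen, C9 holds the varied group, and C9-C7 is the triple bond. In the methyl member the alkyne is propyne. In the methoxymethyl member it is a propargyl ether, with a methylene on C9, then the ether oxygen, then a methyl. For both reactions: C2-C9 forms, O1-C7 forms, and no bond breaks as drawn. The varied group sits directly on C9, an atom that takes on one of the new bonds; the group's own atoms stand outside the reacting ones. Products: two isoxazoles, each with a ring of five atoms running O1, N5, C2, C9, C7. The cyclopropyl ring stays on C2, the hydrogen stays on C7, and the varied group stays on C9, next to C2 in the ring.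

Electronic energy and the level B3LYP-D3(BJ)/def2-SVP apply to every barrier here; both media use one set of geometries, optimised in the gas phase; either member's barrier starts from the separated molecules; a gap is called only where it is larger than 1.0 kcal/mol.

The barriers in the gas phase are 9.5 kcal/mol for the methoxymethyl member and 12.3 kcal/mol for the methyl member; between the two lies a gap of 2.8 kcal/mol, the methoxymethyl member being the lower.

In a conductor-like polarizable continuum model of toluene the calculation gives 10.5 kcal/mol for the methoxymethyl member and 13.3 kcal/mol for the methyl member; the methoxymethyl member's is the lower by 2.8 kcal/mol.

The change from the gas phase to the conductor-like model of toluene moves the methoxymethyl member's barrier by +1.0 kcal/mol and the methyl member's by +1.0 kcal/mol: taken as the methyl member's barrier less the methoxymethyl member's, the gap is +2.8 kcal/mol before the change and after, the same to the tenth.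

Among 182 counted pairs that 139 reactions of the class form, a gap moves by 0.2 kcal/mol in the median where a barrier moves by 1.1 kcal/mol (sizes alone), and by 0.5 kcal/mol or less in eight pairs of ten; counted over the 99 pairs whose gap is called in the gas phase: the same order in the conductor-like model of toluene in 92, the other order in none, too close to call in 7; this pair is among those counted.

Turning to a further pair of the class, take the gap in the gas phase as the estimate of the gap in the conductor-like model of toluene, usually to within 0.5 kcal/mol; a single barrier is another matter: its median move, 1.1 kcal/mol, is at least twice the gap's, 0.2 kcal/mol; how true the continuum model is lies outside these numbers.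

The gap of this pair moves by 0.0 kcal/mol, which lies within the 0.5 kcal/mol that covers eight cases of ten; the order of the two holds, with the methoxymethyl member the lower in the gas phase as in the conductor-like model of toluene.

How often such an estimate holds was counted on some computed cases of the class; for further cases it may hold less often.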